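Two bonds have to be made in `C[C:5]#[N+:6][CH2-:4].C[C:7]#[C:8]c1ccccc1Cl>>C[C:5]1=[N:6][CH2:4][C:7](C)=[C:8]1c1ccccc1Cl`: C5-C8 and C4-C7. The drawing also asks for a change within the alkyne, where C7-C8 drops to a double bond, and one within the dipole, where C5-N6 likewise drops to a double bond. In the dipole, C4 is the methylene end and carries the formal negative charge, N6 carries the formal positive charge, and C5 bears a methyl group. In the alkyne, C7 bears a methyl group and C8 bears the chlorophenyl ring. The new bonds therefore join the methylene end to the methyl-bearing alkyne carbon and the nitrile carbon to the aryl-bearing one, and the product is a five-membered ring.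

As drawn, from left to right, this step is a 1,3-dipolar cycloaddition of a nitrile ylide to an alkyne.

How high is the barrier of this step, and what exactly does that figure denote? How far does it move with the kind of energy, with the level of theory and with the surrounding medium?

A reference has to be fixed before any figure can be quoted. Barriers are counted from the separated molecules; unless something else is named they are given in electronic energy, in the gas phase, at ωB97M-V/def2-TZVP//B3LYP-D3(BJ)/def2-SVP. On that footing, the calculation finds a 7.4 kcal/mol barrier in electronic energy above the separated molecules at ωB97M-V/def2-TZVP//B3LYP-D3(BJ)/def2-SVP in the gas phase.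

Consider the kind of energy, one term at a time. Zero-point energy is the vibrational energy that a molecule keeps even in its lowest vibrational state. Including this term, the step has an 8.2 kcal/mol barrier in electronic energy with zero-point energy above the separated molecules at ωB97M-V/def2-TZVP//B3LYP-D3(BJ)/def2-SVP in the gas phase. Enthalpy is the next kind, with a 7.9 kcal/mol barrier in enthalpy above the separated molecules at ωB97M-V/def2-TZVP//B3LYP-D3(BJ)/def2-SVP in the gas phase. The free energy brings a 21.3 kcal/mol barrier in free energy (harmonic, 1 atm) above the separated molecules at ωB97M-V/def2-TZVP//B3LYP-D3(BJ)/def2-SVP in the gas phase. The treatment of the low modes comes next, and the saddle point then stands at a 21.6 kcal/mol barrier in free energy (low modes after Grimme, 1 atm) above the separated molecules at ωB97M-V/def2-TZVP//B3LYP-D3(BJ)/def2-SVP in the gas phase. The standard state remains, with a 19.4 kcal/mol barrier in free energy (harmonic, 1 M) above the separated molecules at ωB97M-V/def2-TZVP//B3LYP-D3(BJ)/def2-SVP in the gas phase. Combining both choices yields a 19.7 kcal/mol barrier in free energy (low modes after Grimme, 1 M) above the separated molecules at ωB97M-V/def2-TZVP//B3LYP-D3(BJ)/def2-SVP in the gas phase. The same sequence can be followed on the level of the geometry itself. There, going from electronic energy to free energy (harmonic, 1 atm) at B3LYP-D3(BJ)/def2-SVP in the gas phase raises the barrier, counted from the separated molecules, by 13.9 kcal/mol. For the other standard state, going from electronic energy to free energy (harmonic, 1 M) at B3LYP-D3(BJ)/def2-SVP in the gas phase raises the barrier, counted from the separated molecules, by 12.0 kcal/mol.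

The level of theory is the second variable, and here the structures stay untouched. Keeping the structures of the saddle point and of the minima on both sides as B3LYP-D3(BJ)/def2-SVP gave them, the barrier in electronic energy above the separated molecules in the gas phase is 3.9 kcal/mol at B3LYP-D3(BJ)/def2-SVP, 6.4 kcal/mol at B3LYP-D3(BJ)/def2-TZVP, 7.6 kcal/mol at ωB97X-D/6-311+G(d,p) and 7.4 kcal/mol at ωB97M-V/def2-TZVP. Each of the single-point levels can be set beside the level of the geometry. Set against B3LYP-D3(BJ)/def2-SVP, B3LYP-D3(BJ)/def2-TZVP//B3LYP-D3(BJ)/def2-SVP raises the barrier, counted from the separated molecules, by 2.5 kcal/mol, both in electronic energy in the gas phase. Set against B3LYP-D3(BJ)/def2-SVP, ωB97X-D/6-311+G(d,p)//B3LYP-D3(BJ)/def2-SVP raises the barrier, counted from the separated molecules, by 3.7 kcal/mol, both in electronic energy in the gas phase.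

The medium is the third variable, treated here by continuum models. Going from the gas phase to a conductor-like polarizable continuum model of acetonitrile at B3LYP-D3(BJ)/def2-SVP, in electronic energy, raises the barrier, counted from the separated molecules, by 2.0 kcal/mol. Going from the gas phase to the SMD (solvation model based on density) continuum model of acetonitrile at B3LYP-D3(BJ)/def2-SVP, in electronic energy, raises the barrier, counted from the separated molecules, by 2.7 kcal/mol. Going from the gas phase to a conductor-like polarizable continuum model of toluene at B3LYP-D3(BJ)/def2-SVP, in electronic energy, raises the barrier, counted from the separated molecules, by 1.1 kcal/mol. Going from the gas phase to the SMD (solvation model based on density) continuum model of toluene at B3LYP-D3(BJ)/def2-SVP, in electronic energy, raises the barrier, counted from the separated molecules, by 2.3 kcal/mol.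

Beyond the saddle point lies the ring. The path has a -83.8 kcal/mol reaction energy in electronic energy between the minima at the two ends of the path at B3LYP-D3(BJ)/def2-SVP in the gas phase. The step ends with a -90.6 kcal/mol reaction energy in electronic energy between the minima at the two ends of the path at ωB97M-V/def2-TZVP//B3LYP-D3(BJ)/def2-SVP in the gas phase.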